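`C/[N:2]=[CH:4]/[C:7](Br)=[C:6](C)[CH3:9]`

Notes for later: N2 carries a methyl group and a double bond to C4, C4 carries one hydrogen and is joined to C7, C7 carries bromine and a double bond to C6, and C6 carries two methyl groups, one of them C9, which holds H9. The step as drawn: `C/[N:2]=[CH:4]/[C:7](Br)=[C:6](C)[CH3:9]>>C[NH:2]/[CH:4]=[C:7](/Br)[C:6](C)=[CH2:9]`. As drawn, from left to right, this step is a [1,5] sigmatropic shift of hydrogen from a methyl group, cis to the imine carbon and facing the lone pair of nitrogen, to the nitrogen of a 1-azadiene, giving a dienamine. The reactant is an uncharged open chain, and so is the product. H9 moves from C9 to N2: H9-C9 breaks and H9-N2 forms. In the same step the double bonds shift along the chain: C4-N2 drops to a single bond, C7-C4 rises to a double bond, C6-C7 drops to a single bond, and C9-C6 rises to a double bond. New in the product: N2 bears the former H9 beside its methyl group and C4, and C9 is a methylene end with two hydrogens. The two barriers told here count from the reactant at its lowest located minimum; in this class one molecule passes through the saddle point; all at B3LYP-D3(BJ)/def2-SVP, geometries and harmonic frequencies too, as an ideal gas at 298.15 K and 1 atm. Three terms lead from the electronic barrier to the free energy of activation: zero-point energy, thermal enthalpy, and minus the temperature times the entropy, each as a change. This step's barrier is 25.7 kcal/mol in electronic energy and 24.2 kcal/mol in free energy: a correction of -1.5 kcal/mol. With 193 of the class's steps counted the median correction is -1.8 kcal/mol; four in five range from -2.2 kcal/mol to -1.2 kcal/mol; the step told here lies inside that range. The electronic barrier of a further step, lowered by 1.8 kcal/mol, estimates the barrier in free energy; the margin, 0.6 kcal/mol, was enough for at least four in five counted steps. For this step the median correction gives 23.9 kcal/mol, the computed barrier 24.2 kcal/mol: a gap of 0.3 kcal/mol, inside the margin.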